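Here is the reaction, `C[Si:2](C)(C)[CH2:7][C:9](c1cccc(Cl)c1)=[O:5]>>C[Si:2](C)(C)[O:5][C:9](c1cccc(Cl)c1)=[CH2:7]`: what has to happen for the silicon to get from carbon to oxygen, and how high is the barrier?

Start with the bonds that are made and broken. Si2-O5 forms and Si2-C7 breaks. Those are the two bonds that the silicon changes: its three methyl groups stay on it on both sides of the arrow, and its fourth bond goes to C7 in the reactant and to O5 in the product.

Now take the atoms between those two ends, one at a time. In the ketone, C7 is a methylene carbon bonded to Si2 and to C9. C9 is the carbonyl carbon, and it carries a phenyl ring with a chlorine atom at the meta position. O5 is the carbonyl oxygen, double-bonded to C9 and bonded to nothing else.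

Losing silicon leaves C7 with its two hydrogens and C9 as its partners, and C7-C9 rises to a double bond. On the other side, C9-O5 drops to a single bond, and O5 uses its second bond for silicon. The product is therefore a silyl enol ether with a methylene end.

Notice what stays put. C9 is bonded to C7, O5 and the phenyl ring on both sides of the arrow, and the ring and its chlorine are drawn the same in the two structures. C7 and O5 are both attached to C9, so the silicon passes between two atoms that share one carbon neighbour, and no carbon skeleton is rebuilt on the way.

No structure was relaxed in a solvent: each number there rests on single points at the gas-phase geometries and is set against the gas phase; energies are electronic, at B3LYP-D3(BJ)/def2-SVP, the barrier counted from the minimum at the reactant end of the path; 0.5 kcal/mol or less counts as about the same. The calculation gives this silyl shift a barrier of 34.1 kcal/mol in the gas phase. With the conductor-like model, acetonitrile raises the barrier by 1.7 kcal/mol; toluene raises it by 0.9 kcal/mol. With SMD, acetonitrile raises the barrier by 1.4 kcal/mol; toluene raises it by 0.7 kcal/mol. For each solvent the two continuum models, the conductor-like one and SMD, give barriers within 0.5 kcal/mol of each other. Charges are IAO charges. The labelled atoms are Si2, the silicon of the trimethylsilyl group, C7, the methylene carbon, C9, the carbon bearing the phenyl ring, and O5, the oxygen on C9; at them Si2-O5 forms, Si2-C7 breaks, C7-C9 rises to a double bond and C9-O5 drops to a single bond. At the transition state the labelled atoms bear about as much charge, signs aside, as at the reactant end of the path. Of every 100 steps computed alike whose labelled atoms bear about as much charge, signs aside, at the transition state, acetonitrile in the conductor-like model lowers the barrier in 46, leaves it about the same in 36 and raises it in 18: this step is one of the 18 with the higher barrier; in SMD acetonitrile raises this step's barrier.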